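`C[SiH:1](C)[O:7]/[CH:8]=[CH:3]\[CH:2]=[N:9]\c1ccccc1>>C[SiH:1](C)[N:9](c1ccccc1)/[CH:2]=[CH:3]\[CH:8]=[O:7]`

`COC(OC)/[N:9]=[CH:2]/[CH:3]=[CH:8]\[O:7][SiH:1](C)C>>COC(OC)[N:9](/[CH:2]=[CH:3]\[CH:8]=[O:7])[SiH:1](C)C`

Read from left to right, both reactions drawn here are of one class: each is a 1,5-shift of a silyl group from oxygen to nitrogen.

In both the phenyl member and the dimethoxymethyl member, the same five-atom chain reacts: O7, C8, C3, C2, N9. The same silyl group sits on O7 in both, with Si1 carrying two methyl groups and one hydrogen, and those three stay on Si1. Each reactant is a silyl enol ether at the oxygen end, with a double bond between C3 and C8, and an imine at the nitrogen end, with a double bond between C2 and N9.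

For both reactions, N9-Si1 forms and O7-Si1 breaks, so Si1 ends up on N9. Along the chain, C8-O7 rises to a double bond, C2-C3 rises to a double bond, C3-C8 drops to a single bond and N9-C2 drops to a single bond.

The one changed group is the substituent on N9. In the phenyl member it is a benzene ring; in the dimethoxymethyl member it is a single carbon bearing two methoxy groups and a hydrogen. Either way it stands directly on N9, the atom that gains the bond to Si1, and no bond inside it changes.

Each product is an open chain: N9 holds Si1, the substituent and C2, and C8 with O7 is an aldehyde group.

Electronic energy and the gas phase apply to every barrier here; two barriers that lie 1.0 kcal/mol or less apart count as too close to call; the two barriers have the same kind of zero: the reactant at its lowest located minimum; each structure is the one optimised at B3LYP-D3(BJ)/def2-SVP, whatever the level of its energy.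

The barriers at M06-2X/def2-TZVP are 8.3 kcal/mol for the phenyl member and 6.5 kcal/mol for the dimethoxymethyl member; between the two lies a gap of 1.8 kcal/mol, the dimethoxymethyl member being the lower.

The phenyl member's barrier stands at 6.5 kcal/mol and the dimethoxymethyl member's at 5.2 kcal/mol at ωB97M-V/def2-TZVP, a gap of 1.3 kcal/mol with the dimethoxymethyl member as the lower.

Going from M06-2X/def2-TZVP to ωB97M-V/def2-TZVP, the barrier of the phenyl member moves by -1.8 kcal/mol, that of the dimethoxymethyl member by -1.3 kcal/mol; the gap between the two, counted as the dimethoxymethyl member's barrier less the phenyl member's, changes from -1.8 kcal/mol to -1.3 kcal/mol, by 0.5 kcal/mol.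

Across 72 counted pairs of 62 reactions in this class, barriers move by 1.3 kcal/mol in the median, gaps by 0.4 kcal/mol, each taken without its sign; in eight of ten pairs the gap moves by 0.7 kcal/mol at most; counted over the 51 pairs whose gap is called at M06-2X/def2-TZVP: the same order at ωB97M-V/def2-TZVP in 50, the other order in none, too close to call in 1; this pair is one of those counted.

Should a further pair of this class come up, what the gap is at M06-2X/def2-TZVP serves as the estimate at ωB97M-V/def2-TZVP, and eight of ten stay within 0.7 kcal/mol of that; a barrier by itself moves by 1.3 kcal/mol in the median, at least twice as far as a gap (0.4 kcal/mol); how true either level is lies outside these numbers.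

This pair's own move of the gap, 0.5 kcal/mol, lies within the 0.7 kcal/mol that covers eight cases of ten; the pair's order holds: the dimethoxymethyl member has the lower barrier at M06-2X/def2-TZVP and at ωB97M-V/def2-TZVP.

How often such an estimate holds was counted on some computed cases of the class; for further cases it may hold less often.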